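The question: given `CC(C)(C)c1cc[nH:3][c:2](=[O:9])c1.[OH2:1]>>CC(C)(C)c1cc[n:3][c:2]([OH:9])c1.[OH2:1]`, where between its two ends does the transition state lie, and how high is the barrier?

As drawn, from left to right, this step is a tautomerisation by a 1,3-proton shift over one relay molecule.

Partner A is `CC(C)(C)c1cc[nH:3][c:2](=[O:9])c1`, which bears C2, N3, H3 and O9, and partner B is `[OH2:1]`, which bears O1 and H1. Partner A has a six-membered ring with one nitrogen. N3 bears H3, and C2 carries O9 through a double bond. The tert-butyl group stands on the ring carbon opposite N3, away from the reacting atoms. In partner B, O1 bears H1 and a second hydrogen that takes no part in the change.

Reading the two sides against each other, two bonds break, H3-N3 and O1-H1, and two form, H3-O1 and O9-H1. C2-O9 drops to a single bond. O1 ends the step holding the former H3 in place of H1. Does the relay carry both protons in one motion, and what does each partner pay for it?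

The bonds that must break begin with an H3-N3 distance of 1.02 Å at the reactant end of the path and an O1-H1 distance of 0.99 Å. The optimised saddle point, with a single imaginary frequency of 1018i cm-1, has 1.33 Å for H3-O1 and 1.08 Å for O9-H1 and 1.19 Å for H3-N3 and 1.42 Å for O1-H1 at the transition state.

To compare the bonds on one scale, note that charges are IAO charges and bond orders are Wiberg bond orders in the IAO basis, at B3LYP-D3(BJ)/ma-def2-SVP (with p functions on hydrogen). Which bonds have travelled furthest at the saddle point? O9-H1 stands at 73% of its change in bond order at the transition state, and O1-H1 stands at 70% of its change in bond order. For the two bonds that involve H3, H3-O1 stands at 43% of its change in bond order, and H3-N3 stands at 41% of its change in bond order. Along the path O9-H1 and O1-H1 change together. Between the ring carbon and its oxygen, the calculation has a bond order of 1.20 for C2-O9 at the transition state.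

Where does that place the saddle point? The four forming and breaking bonds have made 57% of their change in bond order on average. The transition state is central, and the path has a single stage.

What happens to the charge on the two oxygens as the protons move? The ring oxygen has -0.60 e on O9 at the reactant end of the path and then -0.52 e on O9 at the transition state. The relay oxygen has -0.78 e on O1 at the reactant end of the path and then -0.85 e on O1 at the transition state.

Now the energies, for which barriers are counted from the separated molecules; unless something else is named they are given in electronic energy, in a conductor-like polarizable continuum model of water, at ωB97M-V/def2-TZVP//B3LYP-D3(BJ)/ma-def2-SVP (with p functions on hydrogen); the geometries were optimised in that medium too. What does it cost to bend each partner into the shape of the saddle point? The electronic distortion energy of partner B at B3LYP-D3(BJ)/ma-def2-SVP (with p functions on hydrogen) in a conductor-like polarizable continuum model of water, 52.7 kcal/mol, is larger than that of partner A, 17.2 kcal/mol. Against this cost stands an electronic interaction energy of -60.7 kcal/mol between the two distorted partners at the transition state at B3LYP-D3(BJ)/ma-def2-SVP (with p functions on hydrogen) in a conductor-like polarizable continuum model of water.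

How high is the climb? The calculation gives a barrier of 10.9 kcal/mol at ωB97M-V/def2-TZVP//B3LYP-D3(BJ)/ma-def2-SVP (with p functions on hydrogen) in a conductor-like polarizable continuum model of water, in electronic energy, above the separated molecules. And where does the step end? It ends at a reaction energy of 4.7 kcal/mol at ωB97M-V/def2-TZVP//B3LYP-D3(BJ)/ma-def2-SVP (with p functions on hydrogen) in a conductor-like polarizable continuum model of water, in electronic energy, between the separate, relaxed molecules of the two sides.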